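Two bonds have to be made in `C[C:8]#[N+:3][O-:7].C1CC[C:5](=[O:9])C1>>C[C:8]1=[N:3][O:7][C:5]2(CCCC2)[O:9]1`: C8-O9 forms and O7-C5 forms. No bond has to break outright. O9-C5 drops to a single bond. C8-N3 is drawn triple on the left and double on the right. Now I read the atoms off in turn. C8 carries the methyl group and stays bonded to N3. On the left, N3 carries a positive formal charge and O7 a negative one; the product shows neither charge. C5 is the carbonyl carbon of the five-membered ketone ring, and it ends up shared between that carbocycle and the new ring. The new ring runs through C8, N3, O7, C5 and O9, and O9 closes it back onto C8. As drawn, from left to right, this step is a 1,3-dipolar cycloaddition of a nitrile oxide to a carbonyl group.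

One saddle point joins these two ends. I want its height, so I ask three things. How high is it? From which starting point do I count it? What becomes of the number on the same geometries at another level?

I fix the convention now: unless the sentence names something else, read every energy as electronic energy at ωB97M-V/def2-TZVP on geometries from B3LYP-D3(BJ)/def2-SVP in the gas phase and every barrier as measured from the separated molecules. This step has a barrier of 12.4 kcal/mol in electronic energy above the separated molecules at ωB97M-V/def2-TZVP//B3LYP-D3(BJ)/def2-SVP in the gas phase.

Next comes the zero. The two molecules also form a complex at the reactant end of the path, and that minimum is a starting point of its own. From that minimum I write down a barrier of 19.7 kcal/mol in electronic energy above the complex of the two partners at ωB97M-V/def2-TZVP//B3LYP-D3(BJ)/def2-SVP in the gas phase. The same comparison exists at the level of the geometries. Counted from the complex of the two partners the barrier in electronic energy at B3LYP-D3(BJ)/def2-SVP in the gas phase is 9.6 kcal/mol higher than counted from the separated molecules. One caution: in a basis of this size each partner borrows the other's basis functions once the two are close, which lowers the complex and the transition state by a few kcal/mol against the separated molecules (basis-set superposition).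

Now I leave the geometries alone and change only the method for the energy. I set the four levels side by side. Here, with the saddle point and the minima on both sides kept as optimised at B3LYP-D3(BJ)/def2-SVP, the barrier in electronic energy above the separated molecules in the gas phase comes to 10.3 kcal/mol at B3LYP-D3(BJ)/def2-SVP, 14.5 kcal/mol at M06-2X/6-311+G(d,p), 15.3 kcal/mol at ωB97X-D/6-311+G(d,p) and 12.4 kcal/mol at ωB97M-V/def2-TZVP.

Two shifts remain, each taken against the level of the geometries. From B3LYP-D3(BJ)/def2-SVP to M06-2X/6-311+G(d,p)//B3LYP-D3(BJ)/def2-SVP the barrier, counted from the separated molecules, rises by 4.2 kcal/mol; both barriers are in electronic energy in the gas phase. I take the other one the same way. From B3LYP-D3(BJ)/def2-SVP to ωB97X-D/6-311+G(d,p)//B3LYP-D3(BJ)/def2-SVP the barrier, counted from the separated molecules, rises by 5.0 kcal/mol; both barriers are in electronic energy in the gas phase.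

Where does the step lead? I close on the two ends of the path. The step has a reaction energy that comes to -22.1 kcal/mol in electronic energy between the minima at the two ends of the path at B3LYP-D3(BJ)/def2-SVP in the gas phase. It also has a reaction energy that comes to -31.5 kcal/mol in electronic energy between the minima at the two ends of the path at ωB97M-V/def2-TZVP//B3LYP-D3(BJ)/def2-SVP in the gas phase.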